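`N[c:4]1[n:8]o[cH:3][cH:2]1`

An amino group sits on C4, the ring carbon between N8 and C2, and each of C2 and C3 carries one hydrogen, in the step `N[c:4]1[n:8]o[cH:3][cH:2]1>>N[C:4]1=[CH:2][C@@H:3]2O[N:8]12`. The steps classed with this one are steps that start from one molecule, taken from two public data sets and computed anew; they share one pattern of bonds with it: a carbon-nitrogen bond forms, an aromatic carbon-carbon bond becomes a double bond, an aromatic carbon-carbon bond becomes a single bond, an aromatic carbon-nitrogen bond becomes a single bond, an aromatic carbon-oxygen bond becomes a single bond and an aromatic nitrogen-oxygen bond becomes a single bond. Of a structure only the changing bonds, and which of them have an atom in common, decide on membership; 10 non-hydrogen atoms is the largest member's size.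

The reactant is an aminoisoxazole, a five-membered aromatic ring with the amino group as its one substituent. The ring oxygen stands between N8 and C3, and N8 carries no hydrogen. In the step, N8-C3 forms, a bond between the two neighbours of that oxygen. C3-C2 drops to a single bond, C4-C2 rises to a double bond, and C4-N8 drops to a single bond. The product is an isomer of the reactant with two rings that share N8-C3: a three-membered ring closed by the oxygen and a four-membered ring closed by C4 and C2. C3 is a stereocentre as drawn, bearing a hydrogen, the oxygen, N8 and C2. N8 bears C3, C4 and the oxygen, all through single bonds, and C4 bears the amino group beside its double bond to C2, which carries a hydrogen.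

Barriers from the minimum at the reactant end of the path, in electronic energy, in the gas phase, on geometries optimised at B3LYP-D3(BJ)/def2-SVP. 93.7 kcal/mol at B3LYP-D3(BJ)/def2-SVP, 90.9 kcal/mol at ωB97M-V/def2-TZVP: this step's barrier moves by -2.8 kcal/mol between the two. Over 33 steps of the class, computed alike, that change has a median of -3.3 kcal/mol; its middle eight tenths run from -4.0 kcal/mol to -2.8 kcal/mol: this step lies at the upper edge of that span. Take the barrier at B3LYP-D3(BJ)/def2-SVP of a next step computed alike and add the median of its class; the barrier at ωB97M-V/def2-TZVP should lie within 0.7 kcal/mol of that: it held in eight of ten or more of these steps. If nothing is added, this step's barrier at B3LYP-D3(BJ)/def2-SVP is 2.8 kcal/mol off the one at ωB97M-V/def2-TZVP; with the median added the sum reads 90.4 kcal/mol and misses by 0.5 kcal/mol: within the allowance. This step is itself among the 33 steps counted.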